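The frontier orbital energies of the two reacting molecules open the analysis of `CC(=O)/[C:4](C)=[S+:3]/[O-:9].C[C:2]#[C:6]Br>>CC(=O)[C@:4]1(C)[S:3][O:9][C:6](Br)=[C:2]1C`. Here partner A is `CC(=O)/[C:4](C)=[S+:3]/[O-:9]`, which bears S3, C4 and O9, and partner B is `C[C:2]#[C:6]Br`, which bears C2 and C6. Partner A has the HOMO of partner A at -7.3 eV at B3LYP-D3(BJ)/def2-SVP and the LUMO of partner A at -3.1 eV at B3LYP-D3(BJ)/def2-SVP. Partner B has the HOMO of partner B at -6.9 eV at B3LYP-D3(BJ)/def2-SVP and the LUMO of partner B at 0.3 eV at B3LYP-D3(BJ)/def2-SVP. Which filled orbital lies nearer the empty orbital of the other molecule? The gap from the HOMO of partner B to the LUMO of partner A at B3LYP-D3(BJ)/def2-SVP, 3.8 eV, is smaller than the gap from the HOMO of partner A to the LUMO of partner B at B3LYP-D3(BJ)/def2-SVP, 7.6 eV. The step drawn here, read from left to right, is a 1,3-dipolar cycloaddition of a sulfine (a thiocarbonyl oxide) to an alkyne. This sulfine has two forms, and this step starts from the one with the larger group on carbon across from the oxygen; its barrier and reaction energy count from that form alone.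

The drawn structures set the task. C4 carries a methyl group and an acetyl group and is double-bonded to S3, which bears a formal positive charge and is joined to O9, which bears a formal negative charge. In the alkyne, C2 carries a methyl group and C6 carries bromine. Two bonds form, C4-C2 and O9-C6. The product is a five-membered ring that holds sulfur, oxygen and three carbons. C4-S3 drops to a single bond, and C2-C6 drops to a double bond. How far apart do the atoms of each new bond stand at the saddle point, and how far has each bond come there? What has happened to the bonds already present, and where on the path does the saddle point lie?

The optimised structure has lengths of 2.31 Å for C4-C2 and 2.12 Å for O9-C6 at the transition state. Charges are IAO charges and bond orders are Wiberg bond orders in the IAO basis, at B3LYP-D3(BJ)/def2-SVP. The bond order of C4-C2 at the transition state, 0.29, and that of O9-C6, 0.30, are about the same. C4-C2 has made 30% of its change in bond order at the transition state, and O9-C6 has made 28% of its change in bond order. The bonds already present show C4-S3 with a bond order of 1.28, C2-C6 with a bond order of 2.38 and S3-O9 with a bond order of 1.16. The transition state is early, and the path has a single stage.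

Energies come next, and energies are given in electronic energy at ωB97X-D/def2-TZVP//B3LYP-D3(BJ)/def2-SVP in the gas phase and a barrier is counted from the complex of the two partners, unless something else is named. What does it cost to bend each partner into shape? The electronic distortion energy of partner A at B3LYP-D3(BJ)/def2-SVP in the gas phase, 14.8 kcal/mol, and that of partner B, 14.0 kcal/mol, are about the same. Once bent, the two partners meet with an electronic interaction energy of -12.3 kcal/mol between the two distorted partners at the transition state at B3LYP-D3(BJ)/def2-SVP in the gas phase. How high is the climb from the complex? The calculation gives a barrier of 33.8 kcal/mol in electronic energy above the complex of the two partners at ωB97X-D/def2-TZVP//B3LYP-D3(BJ)/def2-SVP in the gas phase. Where does the step end? The path closes with a reaction energy of -44.4 kcal/mol in electronic energy between the minima at the two ends of the path at ωB97X-D/def2-TZVP//B3LYP-D3(BJ)/def2-SVP in the gas phase.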